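`O=[S@@:1]1[CH2:8][C:9](Cl)=[CH:5][CH2:2][O:3]1`

Look at the left side with me: a chlorine sits on C9, C8 and C2 are methylene groups, C5 carries one hydrogen, and S1 bears an oxygen outside the ring beside its ring partner O3: `O=[S@@:1]1[CH2:8][C:9](Cl)=[CH:5][CH2:2][O:3]1>>O=[S:1]=[O:3].Cl[C:9](=[CH2:8])[CH:5]=[CH2:2]`. As drawn, from left to right, this step is a retro-hetero-Diels-Alder loss of sulfur dioxide from a sultine to a diene. What is the molecule on the left? It is a ring of six atoms, S1, C8, C9, C5, C2 and O3, with a carbon-carbon double bond between C9 and C5. And on the right? You have two separate molecules: sulfur dioxide, `O=[S:1]=[O:3]`, built around S1 and O3, and the diene, `[CH2:2]=[CH:5][C:9](=[CH2:8])Cl`, with the four carbons in the chain C8, C9, C5, C2. What is gone? C8-S1 breaks, and C2-O3 breaks. What is new? C8-C9 rises to a double bond, C5-C2 rises to a double bond, and O3-S1 rises to a double bond, while C9-C5 drops to a single bond. By reaction energy is meant the difference between the separate, relaxed molecules of the two sides; all energies are electronic energies in the gas phase; only the level of the energy changes: the geometries are those of B3LYP-D3(BJ)/def2-SVP. At M06-2X/def2-TZVP this step's reaction energy is 11.1 kcal/mol; at ωB97M-V/def2-TZVP it is 8.7 kcal/mol, a shift of -2.4 kcal/mol. In this class, with 326 steps counted, the shift has its median at -2.0 kcal/mol; -2.5 kcal/mol to -1.1 kcal/mol holds eight of ten; this step, one of those counted, lies inside that span. As to a further step of the class, its reaction energy at M06-2X/def2-TZVP less 2.0 kcal/mol stands for the one at ωB97M-V/def2-TZVP, usually to within 0.9 kcal/mol, that span's farthest reach from its median; the margin is on the shift between the two levels alone, not on how accurate either level is. Worked on this step, 11.1 kcal/mol less 2.0 kcal/mol makes 9.1 kcal/mol; the calculation at ωB97M-V/def2-TZVP has 8.7 kcal/mol; 0.4 kcal/mol apart, inside the margin.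

How often such an estimate holds was counted on some computed cases of the class; for further cases it may hold less often.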